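Bonds to make and break in `C[C:9](=[CH2:8])[N-:6][N+:4]#[C:7]c1ccco1>>C[C:9]1=[N:6][N:4]=[C:7](c2ccco2)[CH2:8]1`: C7-C8 has to form, and no bond breaks outright. The reactant is an open chain of five heavy atoms, C7, N4, N6, C9 and C8, carrying two opposite formal charges. C7 stands at one end and bears a furan ring, attached through the ring carbon next to the oxygen. C7 is triple-bonded to N4, which holds the positive charge. N4 is singly bonded to N6, which holds the negative charge and bears no hydrogen. N6 is singly bonded to C9, and C9 carries a methyl group and a double bond to C8. C8 is a terminal methylene, with nothing on it beyond its two hydrogens. The two ends of the chain join: the new C7-C8 bond closes the ring. C7-N4 drops to a double bond, N6-C9 rises to a double bond, and C9-C8 drops to a single bond. The product is a neutral ring of five atoms with two neighbouring nitrogens. In it, C8 is a methylene between C7 and C9.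

Of this reaction's class 32 reactions are computed by us and summarised on a card (the numbers of one class's reactions, counted together); each is, as drawn, a 1,5-electrocyclisation of an N-vinyl nitrile imine; all of them start from a nitrile imine with a prop-1-en-2-yl group on the end nitrogen and a carbon group on the nitrile carbon or an N-vinyl nitrile imine with a group on the nitrile carbon and none on the vinyl group. The setting: electronic energy, ωB97M-V/def2-TZVP//B3LYP-D3(BJ)/def2-SVP, the gas phase; a barrier is measured from the minimum at the reactant end of the path. With 13.7 kcal/mol as their median, eight of ten of the card's barriers fall between 13.0 kcal/mol and 14.7 kcal/mol. On its own members, one left out at a time, the card's estimate errs by 0.6 kcal/mol on the mean and stays within two kcal/mol for 97% of them. Without this reaction in the count the card's median, its estimate, is 13.8 kcal/mol. This reaction's barrier from the calculation itself is 12.4 kcal/mol. That lies under the lower end of the span of the card's middle eight tenths. The estimate came out 1.4 kcal/mol too high, a miss larger than the card's mean error of 0.6 kcal/mol. At the saddle point, C7-C8: between 2.40 Å and 2.42 Å in eight of ten of the card's reactions, 2.41 Å by the card's estimate, 2.39 Å in the calculation.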